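Bonds to make and break: I read them off `N#CC[C:8]1=[C:2](C(F)(F)F)[CH2:7][S:1](=O)(=O)[CH2:5]1>>N#CC[C:8]([C:2](C(F)(F)F)=[CH2:7])=[CH2:5].O=[S:1]=O`. C7-S1 breaks. C5-S1 breaks. Those are the two bonds that hold S1 in the ring. C7-C2 rises to a double bond. C8-C5 rises to a double bond. C2-C8 drops to a single bond. The ring as drawn has five atoms: S1, C7, C2, C8 and C5. C2 carries the trifluoromethyl group. C8 carries the side chain with the cyano group. S1 leaves with its two oxygens. As drawn, from left to right, this step is a cheletropic loss of sulfur dioxide from a 3-sulfolene to a diene.

I fix the geometries now. The saddle point and the minima on both sides were optimised at B3LYP-D3(BJ)/def2-SVP, in gas phase. Every other level here is a single point on those structures. That leaves me three questions. How high is the barrier at the geometry's own level? What do the other two levels give for this saddle point? How far does each of them stand from the geometry's own level?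

Unless something else is named, an energy here is an electronic energy at B3LYP-D3(BJ)/def2-SVP in the gas phase, and a barrier is counted from the reactant at its lowest located minimum. I begin with the geometry's own level. The calculation gives a barrier of 19.7 kcal/mol in electronic energy above the reactant at its lowest located minimum at B3LYP-D3(BJ)/def2-SVP in the gas phase. Next I take B3LYP/def2-SVP, on the same structures. Its single point yields a barrier of 20.0 kcal/mol in electronic energy above the reactant at its lowest located minimum at B3LYP/def2-SVP//B3LYP-D3(BJ)/def2-SVP in the gas phase. Then I change functional and basis set in one move and take PBE0-D3(BJ)/def2-TZVP. On the same structures I compute a barrier of 32.9 kcal/mol in electronic energy above the reactant at its lowest located minimum at PBE0-D3(BJ)/def2-TZVP//B3LYP-D3(BJ)/def2-SVP in the gas phase.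

Now the two sides as separate molecules: `N#CCC1=C(C(F)(F)F)CS(=O)(=O)C1` on the left, the diene `C=C(CC#N)C(=C)C(F)(F)F` and sulfur dioxide `O=S=O` on the right. I start again at the geometry's own level and find a reaction energy in electronic energy between the separate, relaxed molecules of the two sides at B3LYP-D3(BJ)/def2-SVP in the gas phase that comes to 6.3 kcal/mol. The next single point brings a reaction energy in electronic energy between the separate, relaxed molecules of the two sides at B3LYP/def2-SVP//B3LYP-D3(BJ)/def2-SVP in the gas phase that comes to 0.0 kcal/mol. The remaining one brings a reaction energy in electronic energy between the separate, relaxed molecules of the two sides at PBE0-D3(BJ)/def2-TZVP//B3LYP-D3(BJ)/def2-SVP in the gas phase that comes to 23.7 kcal/mol.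

I finish with the shifts of the barrier against the geometry's own level, in the same order. In electronic energy in the gas phase, the change from B3LYP-D3(BJ)/def2-SVP to B3LYP/def2-SVP//B3LYP-D3(BJ)/def2-SVP moves the barrier, counted from the reactant at its lowest located minimum, by 0.3 kcal/mol, which counts as about the same. Now the second single point. In electronic energy in the gas phase, the change from B3LYP-D3(BJ)/def2-SVP to PBE0-D3(BJ)/def2-TZVP//B3LYP-D3(BJ)/def2-SVP raises the barrier, counted from the reactant at its lowest located minimum, by 13.2 kcal/mol. Outside that comparison, for steps of this kind the more reliable ωB97M-V/def2-TZVP puts the reaction energy about 7 kcal/mol lower than PBE0-D3(BJ)/def2-TZVP does, which would make it about +17 kcal/mol for this step. ωB97M-V/def2-TZVP also gives this step a barrier of 33.5 kcal/mol.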